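Start with what you can read off the drawing: `CCOC(=O)c1ccc[c:3]([O:6][C:9](C)=[S:2])c1>>CCOC(=O)c1ccc[c:3]([S:2][C:9](C)=[O:6])c1`. What sits on the reacting atoms? On the left, C3 is a carbon of the benzene ring, and it carries O6. O6 leads on to C9, and C9 bears a methyl group and a double bond to S2. An ethyl ester group stands on the ring, meta to C3. On the right, S2 sits on C3, and C9 has its double bond to O6.

The step drawn here, read from left to right, is a 1,3 shift of an aryl group from oxygen to sulfur in O-aryl thiono compounds.

What must change? C3-S2 forms and C3-O6 breaks. O6-C9 rises to a double bond, and C9-S2 drops to a single bond.

Now you need energies, and for those you need a level. The saddle point and the minima on both sides were optimised at B3LYP-D3(BJ)/def2-SVP, and each other level you meet here is a single point on those geometries. So three questions are open. How high is the barrier at each level? Where does the product lie? How large is the shift between levels?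

What follows is electronic energy at B3LYP-D3(BJ)/def2-SVP in the gas phase, with each barrier counted from the reactant at its lowest located minimum, wherever nothing else is named.

What does the geometry's own level give? The calculation finds a barrier of 41.6 kcal/mol in electronic energy above the reactant at its lowest located minimum at B3LYP-D3(BJ)/def2-SVP in the gas phase. For the whole step you have a reaction energy that comes to -11.0 kcal/mol in electronic energy between the reactant and the product, each at its lowest located minimum at B3LYP-D3(BJ)/def2-SVP in the gas phase.

Now take the next level. What becomes of the saddle point? It stands at a barrier of 43.7 kcal/mol in electronic energy above the reactant at its lowest located minimum at ωB97M-V/def2-TZVP//B3LYP-D3(BJ)/def2-SVP in the gas phase. The product end of the step shows a reaction energy that comes to -12.0 kcal/mol in electronic energy between the reactant and the product, each at its lowest located minimum at ωB97M-V/def2-TZVP//B3LYP-D3(BJ)/def2-SVP in the gas phase. And the shift? In electronic energy in the gas phase, the change from B3LYP-D3(BJ)/def2-SVP to ωB97M-V/def2-TZVP//B3LYP-D3(BJ)/def2-SVP raises the barrier, counted from the reactant at its lowest located minimum, by 2.1 kcal/mol.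

One more level remains. What do you get there? The saddle point comes out with a barrier of 43.8 kcal/mol in electronic energy above the reactant at its lowest located minimum at ωB97X-D/6-311+G(d,p)//B3LYP-D3(BJ)/def2-SVP in the gas phase. For the whole step you find a reaction energy that comes to -12.2 kcal/mol in electronic energy between the reactant and the product, each at its lowest located minimum at ωB97X-D/6-311+G(d,p)//B3LYP-D3(BJ)/def2-SVP in the gas phase. What is the shift this time? In electronic energy in the gas phase, the change from B3LYP-D3(BJ)/def2-SVP to ωB97X-D/6-311+G(d,p)//B3LYP-D3(BJ)/def2-SVP raises the barrier, counted from the reactant at its lowest located minimum, by 2.2 kcal/mol.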